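`C[C:5]#[N+:7][O-:3].CO/[CH:4]=[CH:1]/C=O`

Bonds to make: C5-C1 forms and O3-C4 forms, and these two new bonds tie the two molecules to each other at both ends. In the same step C5-N7 drops from the drawn triple bond to a double bond, and C1-C4 drops from the drawn double bond to a single bond.

One molecule is acetonitrile oxide, `CC#[N+][O-]`, labelled `C[C:5]#[N+:7][O-:3]`. Its three reacting atoms form a chain: C5, then N7, then O3. C5 carries the methyl group, its only substituent. N7 has the formal positive charge and O3 the formal negative charge.

The other molecule is `CO/C=C/C=O`, labelled `CO/[CH:4]=[CH:1]/C=O`, an aldehyde with a methoxy group at the far end of its alkene. C1 and C4 are the two alkene carbons, and each has one hydrogen. C4 bears the methoxy group, with the methoxy oxygen attached directly to it. C1 bears the formyl group, so the aldehyde carbon sits right next to a reacting atom. As drawn, the methoxy and formyl groups lie on opposite sides of the alkene.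

The product is the isoxazoline `CO[C@H]1ON=C(C)[C@@H]1C=O`, labelled `CO[C@H:4]1[O:3][N:7]=[C:5](C)[C@@H:1]1C=O`. It has a five-membered ring that runs through O3, N7, C5, C1 and C4 and back to O3. Every atom of both molecules stays in it, and it has no formal charges. The methyl group stays on C5, now a ring carbon bound to N7. The formyl group stays on C1, the ring carbon between C5 and C4. The methoxy group stays on C4, which now carries two oxygens: the methoxy oxygen and ring atom O3. C1 and C4 each keep their hydrogen, and both are stereocentres in the drawn product.

40 reactions that we have computed ourselves make up a card of this reaction's class: each, as drawn, a 1,3-dipolar cycloaddition of a nitrile oxide to an alkene, each with a path that joins its two ends; all of them pair a nitrile oxide with an (E)-1,2-disubstituted alkene, come from parent structures in which the group on the nitrile oxide's carbon and the (E) group on the beta carbon of the enal are varied, and have 9 to 11 non-hydrogen atoms in all. The level is ωB97M-V/def2-TZVP//B3LYP-D3(BJ)/def2-SVP in the gas phase, the energies are electronic, and a barrier counts from the separated molecules. Eight of ten barriers of the card lie between 8.7 kcal/mol and 16.8 kcal/mol; the median is 11.9 kcal/mol. With each member left out in turn, the median of the others misses its barrier by 2.6 kcal/mol on the mean and comes within two kcal/mol for 45% of them. Left out in its turn, this reaction is given 11.9 kcal/mol. Its calculated barrier is 10.7 kcal/mol. Against the card's middle eight tenths this barrier lies inside the span. The estimate came out 1.2 kcal/mol too high, a miss smaller than the card's mean error of 2.6 kcal/mol. At the saddle point, for C5-C1 the card's middle eight tenths run from 2.07 Å to 2.26 Å, the card's estimate is 2.17 Å, the calculated length 2.18 Å; for O3-C4 the card's middle eight tenths run from 2.21 Å to 2.47 Å, the card's estimate is 2.35 Å, the calculated length 2.26 Å. As judged by how far its bonds have changed, the saddle point is early.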